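A: Start with `CNN(O)CCON`, labelled `CN[N:4](O)C[CH2:6][O:8]N`. N4 carries a hydroxyl group, a methylamino group and a methylene carbon. That methylene is joined to C6. C6 bears H6 and the oxygen O8, and O8 carries an amino group.

B: And the products?

A: `CN[N@@+:4]1(O)C[CH-:6]1` and `N[OH:8]`. In the ring product N4 is bonded to C6 as well as to the methylene, so a three-membered ring is drawn, with a formal positive charge on N4 and a formal negative charge on C6.

B: Then list the bonds. What has to change at C6?

A: C6-N4 forms. C6-O8 breaks and C6-H6 breaks. O8-H6 forms, which gives the second product, the oxygen now holding both the amino group and H6.

B: So C6 gives up two partners and takes on one, and H6 moves from C6 to the oxygen that departs from the same carbon. All in the same step?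

A: Yes, one saddle point joins the two sides. The saddle point and the minima on both sides of it were optimised at B3LYP-D3(BJ)/def2-SVP; the remaining levels are single points on those structures.

B: How high is the barrier, and where does the product side lie? Give me the convention before any energy.

A: For the energies, what follows is electronic energy at B3LYP-D3(BJ)/def2-SVP in the gas phase wherever nothing else is named, with each barrier counted from the minimum at the reactant end of the path. The step has an 89.9 kcal/mol barrier in electronic energy above the minimum at the reactant end of the path at B3LYP-D3(BJ)/def2-SVP in the gas phase. The products' end comes with a 58.6 kcal/mol reaction energy in electronic energy between the minima at the two ends of the path at B3LYP-D3(BJ)/def2-SVP in the gas phase.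

B: What comes out at the next level in the set?

A: The single points yield an 89.6 kcal/mol barrier in electronic energy above the minimum at the reactant end of the path at B3LYP/def2-SVP//B3LYP-D3(BJ)/def2-SVP in the gas phase. Across the path they give a 59.3 kcal/mol reaction energy in electronic energy between the minima at the two ends of the path at B3LYP/def2-SVP//B3LYP-D3(BJ)/def2-SVP in the gas phase. As for the shift, in electronic energy in the gas phase, the change from B3LYP-D3(BJ)/def2-SVP to B3LYP/def2-SVP//B3LYP-D3(BJ)/def2-SVP moves the barrier, counted from the minimum at the reactant end of the path, by 0.3 kcal/mol, which counts as about the same.

B: And the third level in the set?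

A: There the calculation finds a 95.4 kcal/mol barrier in electronic energy above the minimum at the reactant end of the path at ωB97M-V/def2-TZVP//B3LYP-D3(BJ)/def2-SVP in the gas phase. The two ends are separated by a 59.7 kcal/mol reaction energy in electronic energy between the minima at the two ends of the path at ωB97M-V/def2-TZVP//B3LYP-D3(BJ)/def2-SVP in the gas phase.

B: What is the shift of the barrier against the level of the geometry?

A: In electronic energy in the gas phase, the change from B3LYP-D3(BJ)/def2-SVP to ωB97M-V/def2-TZVP//B3LYP-D3(BJ)/def2-SVP raises the barrier, counted from the minimum at the reactant end of the path, by 5.5 kcal/mol.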